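How high is the barrier of this step, when one saddle point can be quoted as several numbers?

Begin with the bonds that have to be made in `Fc1ccc([N:2]=[N+:8]=[N-:1])cc1.C[Se][CH:6]=[CH2:7]>>C[Se][C@H:6]1[N:1]=[N:8][N:2](c2ccc(F)cc2)[CH2:7]1`: N2-C7 and N1-C6 are the two new bonds. N2 carries the fluorophenyl ring, C7 is the methylene end of the alkene, and C6 carries the selenium. C7-C6 drops to a single bond, N2-N8 drops to a single bond, and the ring that closes holds C6, N1, N8, N2 and C7. The step drawn here, read from left to right, is a 1,3-dipolar cycloaddition of an azide to an alkene.

How high is the saddle point between these two ends? How does that height move with the kind of energy, with the method and with the medium?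

We need one convention to begin with: unless something else is named, barriers are counted from the separated molecules and given in electronic energy, in the gas phase, at ωB97M-V/def2-TZVP//B3LYP-D3(BJ)/def2-SVP. On that footing the calculation finds a barrier of 21.1 kcal/mol in electronic energy above the separated molecules at ωB97M-V/def2-TZVP//B3LYP-D3(BJ)/def2-SVP in the gas phase.

Now keep the saddle point and change the kind of energy. With zero-point energy the step has a barrier of 21.9 kcal/mol in electronic energy with zero-point energy above the separated molecules at ωB97M-V/def2-TZVP//B3LYP-D3(BJ)/def2-SVP in the gas phase. With enthalpy it has a barrier of 21.6 kcal/mol in enthalpy above the separated molecules at ωB97M-V/def2-TZVP//B3LYP-D3(BJ)/def2-SVP in the gas phase. The free energy of activation is the Gibbs energy of the transition state minus that of the separated reactants, the quantity that enters the rate constant. In harmonic form the step comes out with a barrier of 33.8 kcal/mol in free energy (harmonic, 1 atm) above the separated molecules at ωB97M-V/def2-TZVP//B3LYP-D3(BJ)/def2-SVP in the gas phase. The treatment of the low modes then gives a barrier of 35.3 kcal/mol in free energy (low modes after Grimme, 1 atm) above the separated molecules at ωB97M-V/def2-TZVP//B3LYP-D3(BJ)/def2-SVP in the gas phase. Moving the standard state, the harmonic form has a barrier of 31.9 kcal/mol in free energy (harmonic, 1 M) above the separated molecules at ωB97M-V/def2-TZVP//B3LYP-D3(BJ)/def2-SVP in the gas phase. The treatment of the low modes, at that same standard state, has a barrier of 33.4 kcal/mol in free energy (low modes after Grimme, 1 M) above the separated molecules at ωB97M-V/def2-TZVP//B3LYP-D3(BJ)/def2-SVP in the gas phase.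

Next, hold the geometries still and change the method used for the energy. One set of structures, the saddle point and the minima on both sides as optimised at B3LYP-D3(BJ)/def2-SVP, gives a barrier in electronic energy above the separated molecules in the gas phase of 15.1 kcal/mol at B3LYP-D3(BJ)/def2-SVP, 12.9 kcal/mol at B3LYP-D3(BJ)/6-31G(d), 23.8 kcal/mol at M06-2X/def2-TZVP, 19.6 kcal/mol at ωB97X-D/def2-SVP and 21.1 kcal/mol at ωB97M-V/def2-TZVP. Set against the energy of the optimisation itself, going from B3LYP-D3(BJ)/def2-SVP to B3LYP-D3(BJ)/6-31G(d)//B3LYP-D3(BJ)/def2-SVP, in electronic energy in the gas phase, lowers the barrier, counted from the separated molecules, by 2.2 kcal/mol. In the same way, going from B3LYP-D3(BJ)/def2-SVP to M06-2X/def2-TZVP//B3LYP-D3(BJ)/def2-SVP, in electronic energy in the gas phase, raises the barrier, counted from the separated molecules, by 8.7 kcal/mol. Likewise, going from B3LYP-D3(BJ)/def2-SVP to ωB97X-D/def2-SVP//B3LYP-D3(BJ)/def2-SVP, in electronic energy in the gas phase, raises the barrier, counted from the separated molecules, by 4.5 kcal/mol.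

What happens to the barrier once a continuum surrounds the molecules? Two solvents and two models give four cases. In the first case, the barrier, counted from the separated molecules, rises by 1.3 kcal/mol on the way from the gas phase into a conductor-like polarizable continuum model of acetonitrile, at B3LYP-D3(BJ)/def2-SVP, in electronic energy. In the second, the barrier, counted from the separated molecules, moves by 0.6 kcal/mol on the way from the gas phase into the SMD (solvation model based on density) continuum model of acetonitrile, at B3LYP-D3(BJ)/def2-SVP, in electronic energy: the two values count as about the same. In the third, the barrier, counted from the separated molecules, moves by 0.8 kcal/mol on the way from the gas phase into a conductor-like polarizable continuum model of toluene, at B3LYP-D3(BJ)/def2-SVP, in electronic energy: the two values count as about the same. In the fourth, the barrier, counted from the separated molecules, falls by 1.1 kcal/mol on the way from the gas phase into the SMD (solvation model based on density) continuum model of toluene, at B3LYP-D3(BJ)/def2-SVP, in electronic energy.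

Where does the step lead? The path ends with a -21.2 kcal/mol reaction energy in electronic energy between the minima at the two ends of the path at B3LYP-D3(BJ)/def2-SVP in the gas phase. The step has a -25.8 kcal/mol reaction energy in electronic energy between the minima at the two ends of the path at ωB97M-V/def2-TZVP//B3LYP-D3(BJ)/def2-SVP in the gas phase.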